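Let us start with the azide on the left of the board, `COC(=O)[N:3]=[N+:7]=[N-:1]`. The ester group sits on N3, N7 is the central nitrogen, and N1 is the bare terminal nitrogen. As drawn, N7 carries a positive charge and N1 a negative one. Across from it we draw `O=C(C(F)(F)F)[C:6]1=[CH:4]CCC1`. Here C4 and C6 share the double bond inside a five-membered ring. C4 carries one hydrogen and a ring methylene neighbour, whereas C6 carries the trifluoroacetyl group and a ring methylene neighbour. C6 has no hydrogen at all, so it becomes a quaternary carbon whichever nitrogen reaches it.

Two ends of the azide meet two ends of the double bond, so two pairings exist. In one pairing the ester-bearing N3 meets C4 and N1 meets the acyl-bearing C6: `COC(=O)[N:3]=[N+:7]=[N-:1].O=C(C(F)(F)F)[C:6]1=[CH:4]CCC1>>COC(=O)[N:3]1[N:7]=[N:1][C@@:6]2(C(=O)C(F)(F)F)CCC[C@@H:4]12`. We call this the terminal-nitrogen path, short for the trifluoroacetyl-bearing carbon at terminal nitrogen. In the other pairing N3 meets C6 and N1 meets C4: `COC(=O)[N:3]=[N+:7]=[N-:1].O=C(C(F)(F)F)[C:6]1=[CH:4]CCC1>>COC(=O)[N:3]1[N:7]=[N:1][C@H:4]2CCC[C@@:6]12C(=O)C(F)(F)F`. We call this the substituted-nitrogen path. Each pairing forms two new bonds, and in both drawings C4-C6 drops to a single bond and N3-N7 drops to a single bond. Either way the three nitrogens with C4 and C6 close a new five-membered ring, fused to the carbon ring.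

What would one expect from these structures alone? The forecaster mistook N1 for the more nucleophilic end, which in an azide is the substituted nitrogen, N3. It reasoned that the lone pair on N3 would be tied up with the ester carbonyl. The forecaster thought that the trifluoroacetyl group would make C4 the electrophilic carbon of the double bond. The forecaster argued that negative charge building at C6 would be stabilised by the adjacent carbonyl. The forecaster expected that the substituted-nitrogen path would have the lower barrier and that a clear margin would separate it from the other.

For the energies, the level is ωB97M-V/def2-TZVP//B3LYP-D3(BJ)/def2-SVP in the gas phase, the energies are given in electronic energy and a barrier is counted from the separated molecules, unless something else is named. The blind forecast that the trifluoroacetyl-bearing carbon at substituted nitrogen path would have the lower barrier does not hold: the barrier in electronic energy above the separated molecules at ωB97M-V/def2-TZVP//B3LYP-D3(BJ)/def2-SVP in the gas phase on the trifluoroacetyl-bearing carbon at substituted nitrogen path, 18.9 kcal/mol, is higher than that on the trifluoroacetyl-bearing carbon at terminal nitrogen path, 16.6 kcal/mol. On the size of the separation, the blind forecast of 2.0 kcal/mol for the gap by which the trifluoroacetyl-bearing carbon at substituted nitrogen path would lie below the other, both barriers taken in electronic energy above the separated molecules at ωB97M-V/def2-TZVP//B3LYP-D3(BJ)/def2-SVP in the gas phase, came out 4.3 kcal/mol too large. Side by side, the barrier in electronic energy above the separated molecules at ωB97M-V/def2-TZVP//B3LYP-D3(BJ)/def2-SVP in the gas phase of the trifluoroacetyl-bearing carbon at substituted nitrogen path lies 2.3 kcal/mol above that of the trifluoroacetyl-bearing carbon at terminal nitrogen path. With both barriers on the board, the trifluoroacetyl-bearing carbon at terminal nitrogen path is favoured over the trifluoroacetyl-bearing carbon at substituted nitrogen path, of the paths computed.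

Now we walk each path to its transition state. In both, the reacting atoms form a ring of five atoms, and the non-reacting carbonyl group on C6 is s-trans. Charges are IAO charges and bond orders are Wiberg bond orders in the IAO basis, at B3LYP-D3(BJ)/def2-SVP. How far apart are the forming ends? For the pair on the terminal-nitrogen path, N1-C6 at the transition state of the trifluoroacetyl-bearing carbon at terminal nitrogen path, 2.30 Å, is longer than N3-C4, 2.05 Å. Across the fork, N1-C4 at the transition state of the trifluoroacetyl-bearing carbon at substituted nitrogen path, 2.02 Å, is shorter than N3-C6, 2.20 Å. Placing the two saddle points along their paths, the transition state is early in both paths.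

Next we read the charges. For the ester-bearing nitrogen, the charge on N3 at the transition state of the trifluoroacetyl-bearing carbon at terminal nitrogen path, -0.20 e, is more positive than that at the transition state of the trifluoroacetyl-bearing carbon at substituted nitrogen path, -0.23 e. The carbon bearing the trifluoroacetyl group shows a charge of -0.08 e on C6 at the transition state of the trifluoroacetyl-bearing carbon at terminal nitrogen path and a charge of 0.00 e on C6 at the transition state of the trifluoroacetyl-bearing carbon at substituted nitrogen path.

Where do the two products end up relative to the starting molecules? The reaction energy in electronic energy between the separate, relaxed molecules of the two sides at ωB97M-V/def2-TZVP//B3LYP-D3(BJ)/def2-SVP in the gas phase on the trifluoroacetyl-bearing carbon at terminal nitrogen path, -29.4 kcal/mol, and that on the trifluoroacetyl-bearing carbon at substituted nitrogen path, -29.2 kcal/mol, are about the same. A last pair of barriers goes on the board: the barrier in electronic energy above the separated molecules at B3LYP-D3(BJ)/def2-SVP in the gas phase on the trifluoroacetyl-bearing carbon at terminal nitrogen path, 9.6 kcal/mol, is lower than that on the trifluoroacetyl-bearing carbon at substituted nitrogen path, 11.0 kcal/mol.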